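Student: Which bonds change when this ring with its dimethylamide group reacts, and how high is the barrier in each of the two calculations?

Tutor: Start with the groups on and next to the reacting atoms in the reaction as drawn: `CN(C)C(=O)[C:9]1=[CH:8][CH:7]=[CH:2]C[CH2:4]1>>CN(C)C(=O)[C:9]1=[CH:4]C[CH2:2][CH:7]=[CH:8]1`. As drawn, from left to right, this step is a [1,5]-sigmatropic hydrogen shift. The dimethylamide group sits on C9, joined to the ring through its carbonyl carbon, and it is the one substituent on the ring. C9 bears no hydrogen. Its neighbour C4 is a methylene carbon that bears H4 and one further hydrogen, while C8, C7 and C2 each bear one hydrogen.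

Now take the whole molecule. The reactant is a cyclohexadiene, a ring of six carbons with double bonds at C9-C8 and C7-C2, joined through the single bond C8-C7. An unlabelled methylene carbon links C2 to C4 and closes the ring. It takes part in none of the bond changes. C4 is attached to C9, one end of the diene, and C2 is the other end.

H4 passes from C4 to C2: the C4-H4 bond breaks and the new C2-H4 bond forms. The four ring bonds between C4 and C2 through C9, C8 and C7 change with it. C4-C9 rises to a double bond, C9-C8 drops to a single bond, C8-C7 rises to a double bond, and C7-C2 drops to a single bond.

The product `CN(C)C(=O)[C:9]1=[CH:4]C[CH2:2][CH:7]=[CH:8]1` has its new double bonds at C4-C9 and C8-C7. C2 is now a methylene carbon, C4 bears one hydrogen, and the dimethylamide group on C9 stands on an inner carbon of the diene.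

Gas phase, electronic energies, barriers from the reactant at its lowest located minimum; the geometries come from B3LYP-D3(BJ)/def2-SVP. The barrier of this step: 43.6 kcal/mol at B3LYP-D3(BJ)/def2-SVP; 44.3 kcal/mol at ωB97M-V/def2-TZVP; the move, +0.7 kcal/mol. Eight of ten of the 502 steps of its class computed alike show a move between +0.8 kcal/mol and +4.5 kcal/mol, with a median of +3.3 kcal/mol: this step lies under the lower end of that span. For a next step of this class computed alike: add the class's median to the barrier at B3LYP-D3(BJ)/def2-SVP and allow for 2.5 kcal/mol: so near the sum came to the barrier at ωB97M-V/def2-TZVP in eight of ten or more of these steps. Tried on this step: 46.9 kcal/mol expected, 44.3 kcal/mol found at ωB97M-V/def2-TZVP: off by 2.6 kcal/mol, outside the allowance.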